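Start with what sits at the reacting atoms in `Cl[C:9]#[CH:3].Cl[B:4](Cl)[Cl:8]>>Cl/[C:9](=[CH:3]/[B:4](Cl)Cl)[Cl:8]`. As drawn, from left to right, this step is a haloboration of an alkyne, boron and the halogen adding to one side over four centres. Which atoms are you looking at? In the alkyne `[CH:3]#[C:9]Cl`, C3 carries a hydrogen and C9 carries a chlorine, and the two carbons are joined by the triple bond C3-C9. In `Cl[B:4](Cl)[Cl:8]`, boron trichloride, you have B4 with three chlorines and nothing else, and one of those chlorines is Cl8. What has to change? C3-B4 forms, which puts boron on the hydrogen-bearing carbon. B4-Cl8 breaks and C9-Cl8 forms, which puts Cl8 on the other alkyne carbon. In the product `Cl[B:4](Cl)[CH:3]=[C:9](Cl)[Cl:8]`, C3-C9 is a double bond, C3 bears the hydrogen and the boron, and C9 and B4 each bear two chlorines.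

Both barriers are electronic energies in the gas phase, counted from the separated molecules, on geometries from B3LYP-D3(BJ)/def2-SVP. From B3LYP/def2-SVP to B3LYP-D3(BJ)/def2-SVP this step's barrier goes from 19.3 kcal/mol to 13.0 kcal/mol: by -6.3 kcal/mol. Eight of ten of the 53 steps of its class computed alike show a move between -10.4 kcal/mol and -6.1 kcal/mol, with a median of -8.0 kcal/mol: this step lies inside that span. A next step of this class computed alike: its barrier at B3LYP/def2-SVP plus the class's median, give or take 2.4 kcal/mol, is what to expect at B3LYP-D3(BJ)/def2-SVP: it held in eight of ten or more of these steps. With nothing added this step's barriers at B3LYP/def2-SVP and at B3LYP-D3(BJ)/def2-SVP lie 6.3 kcal/mol apart; adding the median gives 11.3 kcal/mol and leaves 1.7 kcal/mol: within the allowance. This step is one of the 53 steps counted.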